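In the ring of `N#CC[C@H:7]1[CH2:3][CH:5]=[N:2]1`, C7 carries one hydrogen and a side chain, a methylene that ends in the cyano group. The ring neighbours of C7 are C3, a plain methylene, and N2, which holds a double bond to C5, a carbon with one hydrogen. The step as drawn runs `N#CC[C@H:7]1[CH2:3][CH:5]=[N:2]1>>N#CC/[CH:7]=[N:2]\[CH:5]=[CH2:3]`. The step drawn here, read from left to right, is a four-electron ring opening of a 1-azetine.

Which bonds change? Reading the two sides against each other, C3-C7 breaks. C3-C5 rises to a double bond, N2-C7 rises to a double bond, and C5-N2 drops to a single bond. The side chain stays on C7, and C3 ends up as a methylene at the end of the open chain of `C=C/N=C\CC#N`.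

Where was the saddle point of this step found? It was located at B3LYP-D3(BJ)/def2-SVP in gas phase, and the minima on both sides were optimised at that same level. Every other level named below is a single point on those geometries. What does each of those levels do to the barrier? Energies are given in electronic energy at B3LYP-D3(BJ)/def2-SVP in the gas phase, unless something else is named, and a barrier is counted from the reactant at its lowest located minimum.

Two levels share a basis set that differs from the geometry's own, and they differ from each other in the dispersion term. For the plain one, in electronic energy in the gas phase, the change from B3LYP-D3(BJ)/def2-SVP to B3LYP/6-31G(d)//B3LYP-D3(BJ)/def2-SVP moves the barrier, counted from the reactant at its lowest located minimum, by 1.0 kcal/mol, which counts as about the same. For the one with the term, in electronic energy in the gas phase, the change from B3LYP-D3(BJ)/def2-SVP to B3LYP-D3(BJ)/6-31G(d)//B3LYP-D3(BJ)/def2-SVP moves the barrier, counted from the reactant at its lowest located minimum, by 0.4 kcal/mol, which counts as about the same.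

A third level keeps the functional and the dispersion term of the geometry's level and takes a basis set of its own. Here, in electronic energy in the gas phase, the change from B3LYP-D3(BJ)/def2-SVP to B3LYP-D3(BJ)/def2-TZVP//B3LYP-D3(BJ)/def2-SVP lowers the barrier, counted from the reactant at its lowest located minimum, by 1.2 kcal/mol.

Two levels remain, each with a functional of its own. On the first of them, in electronic energy in the gas phase, the change from B3LYP-D3(BJ)/def2-SVP to M06-2X/6-31G(d)//B3LYP-D3(BJ)/def2-SVP raises the barrier, counted from the reactant at its lowest located minimum, by 4.5 kcal/mol. On the second, in electronic energy in the gas phase, the change from B3LYP-D3(BJ)/def2-SVP to ωB97M-V/def2-TZVP//B3LYP-D3(BJ)/def2-SVP raises the barrier, counted from the reactant at its lowest located minimum, by 3.4 kcal/mol.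

With the shifts settled, how high is the barrier itself? On the geometries optimised at B3LYP-D3(BJ)/def2-SVP, the saddle point's and those of the minima on both sides, the barrier in electronic energy above the reactant at its lowest located minimum in the gas phase comes to 38.8 kcal/mol at B3LYP-D3(BJ)/def2-SVP, 39.7 kcal/mol at B3LYP/6-31G(d), 39.2 kcal/mol at B3LYP-D3(BJ)/6-31G(d), 37.6 kcal/mol at B3LYP-D3(BJ)/def2-TZVP, 43.3 kcal/mol at M06-2X/6-31G(d) and 42.2 kcal/mol at ωB97M-V/def2-TZVP.

One question remains: where do the two sides stand against each other in energy? The geometry's own level brings a reaction energy in electronic energy between the separate, relaxed molecules of the two sides at B3LYP-D3(BJ)/def2-SVP in the gas phase that comes to -4.9 kcal/mol. The two levels that share a basis set bring a reaction energy in electronic energy between the separate, relaxed molecules of the two sides at B3LYP/6-31G(d)//B3LYP-D3(BJ)/def2-SVP in the gas phase that comes to -4.0 kcal/mol and a reaction energy in electronic energy between the separate, relaxed molecules of the two sides at B3LYP-D3(BJ)/6-31G(d)//B3LYP-D3(BJ)/def2-SVP in the gas phase that comes to -3.5 kcal/mol. The third level brings a reaction energy in electronic energy between the separate, relaxed molecules of the two sides at B3LYP-D3(BJ)/def2-TZVP//B3LYP-D3(BJ)/def2-SVP in the gas phase that comes to -6.3 kcal/mol. The remaining two bring a reaction energy in electronic energy between the separate, relaxed molecules of the two sides at M06-2X/6-31G(d)//B3LYP-D3(BJ)/def2-SVP in the gas phase that comes to 0.1 kcal/mol and a reaction energy in electronic energy between the separate, relaxed molecules of the two sides at ωB97M-V/def2-TZVP//B3LYP-D3(BJ)/def2-SVP in the gas phase that comes to 0.3 kcal/mol.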